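As drawn in `C=[C:5]1[O:6][C:4](=O)[C@:2]1(C)c1cccnc1>>C=[C:5]=[O:6].C[C:2](c1cccnc1)=[C:4]=O`, C2 carries a methyl group and a pyridine ring, which is joined to it at the ring carbon separated from the ring nitrogen by one other carbon. The neighbours of C2 in the lactone ring are C4, the carbonyl carbon, and C5, which bears an exocyclic methylene group. O6 is the ring oxygen and links C4 to C5: it is an ester oxygen on the carbonyl side and an enol ether oxygen on the methylene side. The reactant is a lactone with a four-membered ring, and the carbon bearing the methyl group and the pyridine ring is its one stereocentre. Two ring bonds break in this step: C2-C5 breaks and C4-O6 breaks. The ring gives two separate molecules, both of them ketenes. In the parent ketene, the C5-O6 bond rises to a double bond. In the other ketene, which bears the methyl group and the pyridine ring, the C2-C4 bond rises to a double bond. 54 reactions that we have computed ourselves make up a card (a summary in numbers, counted over reactions of one class) of this reaction's class: each is, as drawn, a [2+2] cycloreversion of a 4-alkylidene beta-lactone to two ketenes; all of them start from a beta-lactone with no group at position 3 and an exocyclic double bond at position 4 whose outer carbon bears either one group or methyl and a second group, a 4-isopropylidene beta-lactone with one group at position 3, or a 4-methylene beta-lactone with methyl and a second group at position 3. All energies here are electronic, at ωB97M-V/def2-TZVP//B3LYP-D3(BJ)/def2-SVP in the gas phase, and a barrier is measured from the minimum at the reactant end of the path. With 49.7 kcal/mol as their median, eight of ten of the card's barriers fall between 45.1 kcal/mol and 54.1 kcal/mol. The card checks itself: one member is left out and estimated by the median of the rest, and so each in turn; the mean miss is 2.6 kcal/mol, and 52% of the members are met within two kcal/mol. The other members' median gives this reaction 49.7 kcal/mol. Computed for this reaction itself, the barrier is 48.6 kcal/mol. Against the card's middle eight tenths this barrier lies inside the span. At 1.1 kcal/mol too high, the estimate's miss is smaller than the card's mean error of 2.6 kcal/mol. At the saddle point, for C2-C5 eight of ten of the card's reactions have 1.61 Å to 1.77 Å, the card estimates 1.65 Å, and the calculation gives 1.77 Å; for C4-O6 eight of ten of the card's reactions have 2.32 Å to 2.46 Å, the card estimates 2.42 Å, and the calculation gives 2.33 Å.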